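`C[Si](C)(C)C[CH2:4][C:5](=O)[CH:8]=[N+:3]=[N-:1]`

In the reactant, a carbonyl carbon, C5, stands between a methylene carbon, C4, and a diazo carbon, C8. The whole step as drawn reads `C[Si](C)(C)C[CH2:4][C:5](=O)[CH:8]=[N+:3]=[N-:1]>>C[Si](C)(C)C[CH2:4][CH:8]=[C:5]=O.[N:3]#[N:1]`. The step drawn here, read from left to right, is a Wolff rearrangement. C8 bears one hydrogen and the diazo group. The inner nitrogen of that group, N3, is bonded to C8 and carries a formal positive charge, and the terminal nitrogen, N1, carries a formal negative charge. C5 bears the carbonyl oxygen and has two carbon neighbours, C4 and C8. The carbon-oxygen double bond at C5 is drawn on both sides of the arrow and stands on no list of changes. C4 bears two hydrogens, and its other neighbour is a second methylene carbon, which carries the trimethylsilyl group. The silicon atom and its three methyl groups lie outside the reacting atoms, and no bond to them changes. Two bonds break and one forms. C8-N3 breaks, and N3 and N1 depart as dinitrogen, `[N:3]#[N:1]`, in which N3-N1 rises to a triple bond. C4-C5 breaks, and the new bond C4-C8 forms. C5-C8 rises to a double bond. The organic product, `C[Si](C)(C)C[CH2:4][CH:8]=[C:5]=O`, is a ketene: C5 bears the oxygen and C8, with a double bond to each, and C8 bears its hydrogen and C4. Barriers from the reactant at its lowest located minimum, in electronic energy, in the gas phase, on geometries optimised at B3LYP-D3(BJ)/def2-SVP. At B3LYP-D3(BJ)/def2-SVP this step's barrier is 44.4 kcal/mol, at ωB97M-V/def2-TZVP 32.4 kcal/mol: a move by -12.0 kcal/mol. Its class, 101 steps computed alike, has a median of -10.2 kcal/mol for that change, with eight of ten from -11.1 kcal/mol to -8.2 kcal/mol: this step lies under the lower end of that span. Add the class's median to a barrier at B3LYP-D3(BJ)/def2-SVP: in eight of ten or more of these steps the sum lay within 2.0 kcal/mol of the barrier at ωB97M-V/def2-TZVP; on a next step of the class allow for as much. On this step itself 44.4 kcal/mol with the median added gives 34.2 kcal/mol, 1.8 kcal/mol from the 32.4 kcal/mol at ωB97M-V/def2-TZVP: within that allowance; the allowance is the longer of the span's two sides, so a step beyond the span's nearer end can still lie within the allowance; with nothing added the two barriers lie 12.0 kcal/mol apart; this step is one of the 101 steps counted.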